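What is the barrier of this ketene and aldehyde step in two kinds of calculation, and what do I allow for on a next step of its class?

The reaction as drawn is `C[C:9](=[O:6])[C:2](c1cccnc1)=[C:7]=[O:5].C[CH:8]=[O:4]>>C[C:9]1=[C:2](c2cccnc2)[C:7](=[O:5])[O:4][C@@H:8](C)[O:6]1`. As drawn, from left to right, this step is a [4+2] cycloaddition of an alpha-oxoketene with a carbonyl compound to a 1,3-dioxin-4-one.

Begin with the groups on the reacting atoms of the alpha-oxoketene. C2 carries a pyridine ring, joined through a ring carbon that has one carbon between it and the ring nitrogen. On one side of C2 stands the ketene carbon C7, doubly bonded to C2 and to O5. On the other side stands C9, a ketone carbon that carries a methyl group and the doubly bonded oxygen O6. Read along the chain, O6, C9, C2 and C7 make a run of four atoms with a double bond at each end and the single bond C9-C2 between them.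

The other molecule is acetaldehyde. Its carbon C8 carries a hydrogen, a methyl group and the doubly bonded oxygen O4, and these two atoms of the carbonyl group are the ones that react.

Two bonds form between the molecules: O6-C8 forms, and C7-O4 forms. Inside the chain, O6-C9 drops to a single bond, C2-C7 drops to a single bond, and C9-C2 rises to a double bond. In the aldehyde part, C8-O4 drops to a single bond. Every atom of both molecules stays in the product.

What is new is a six-membered ring of C9, C2, C7, O4, C8 and O6. C8 now bears two ring oxygens, its hydrogen and its methyl group, and it is drawn with one defined configuration.

Barriers from the complex of the two partners, in electronic energy, in the gas phase, on geometries optimised at B3LYP-D3(BJ)/def2-SVP. The two molecules first bind to a complex that lies 9.1 kcal/mol below them at B3LYP-D3(BJ)/def2-SVP; from the separated molecules the saddle point stands at 1.6 kcal/mol: the barriers here count from the complex, where the climb starts. The depth of the complex is no sharp number here: in a double-zeta basis close partners borrow each other's basis functions, and that lowers both the complex and the transition state by a few kcal/mol against the separated molecules. +2.2 kcal/mol: by so much this step's barrier moves from B3LYP-D3(BJ)/def2-SVP, 10.7 kcal/mol, to ωB97M-V/def2-TZVP, 12.9 kcal/mol. That move has a median of +3.2 kcal/mol in its class (248 steps computed alike) and runs from +2.1 kcal/mol to +3.8 kcal/mol in eight of ten: this step lies inside that span. For a next step of this class computed alike: add the class's median to the barrier at B3LYP-D3(BJ)/def2-SVP and allow for 1.1 kcal/mol: in eight of ten or more of these steps the sum lay that near the barrier at ωB97M-V/def2-TZVP. On this step itself 10.7 kcal/mol with the median added gives 13.9 kcal/mol, 1.0 kcal/mol from the 12.9 kcal/mol at ωB97M-V/def2-TZVP: within that allowance; without the median added the miss is 2.2 kcal/mol; this step is itself among the 248 steps counted.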